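In `C[c:3]1c(=O)o[cH:2][cH:4][cH:8]1.CO[C:1]#[CH:7]>>CO[C:1]1=[CH:7][C@H:2]2OC(=O)[C@:3]1(C)[CH:8]=[CH:4]2`, a methyl group sits on C3 of the six-membered ring of `C[c:3]1[cH:8][cH:4][cH:2]oc1=O`, with the ring carbonyl carbon next to C3, while C2 carries one hydrogen and is bonded to the ring oxygen. As drawn, from left to right, this step is a Diels-Alder reaction of a 2-pyrone with an alkyne. The ring of the first reactant is drawn with double bonds at C3-C8 and C4-C2 and a single bond at C8-C4. Its diene runs over C3, C8, C4 and C2. In the alkyne `[CH:7]#[C:1]OC`, a methoxy group sits on C1, and the terminal carbon C7 carries one hydrogen. Two bonds form, C3-C1 and C2-C7, and they join the alkyne to the two ends of the diene. C3-C8 drops to a single bond, and C4-C2 drops to a single bond. C8-C4 rises to a double bond. The triple bond C1-C7 drops to a double bond. In the product `CO[C:1]1=[CH:7][C@@H:2]2[CH:4]=[CH:8][C@@:3]1(C)C(=O)O2`, C2 and C3 are bridgeheads linked by three two-atom bridges: C7 and C1, C4 and C8, and the ring oxygen with the carbonyl carbon. The geometries are those optimised in the gas phase, and a solvent model enters by single-point energies on them; the zero of every barrier is the separated molecules; all barriers rest on electronic energies from B3LYP-D3(BJ)/def2-SVP. In the gas phase this step's barrier is 17.6 kcal/mol; in a conductor-like polarizable continuum model of acetonitrile it is 18.8 kcal/mol; that makes a shift of +1.2 kcal/mol. Among the steps counted for the class, 389 in all, the shift of the barrier has +1.3 kcal/mol as its median and +0.4 kcal/mol to +2.2 kcal/mol as the span of eight in ten; this step is one of the counted; it lies within that span. Turning to a further step of this class, its barrier in the gas phase plus 1.3 kcal/mol stands for the one in the conductor-like model of acetonitrile; the margin on that is 0.9 kcal/mol (so far does the span reach from its median); the margin tells how well the one medium's barrier can stand in for the other's, nothing on the continuum model's accuracy; more than half of the median shift is margin here (0.9 kcal/mol of 1.3 kcal/mol): the direction carries to a further step, the size much less so. Carried out on this step, the rule gives 17.6 kcal/mol plus 1.3 kcal/mol, that is 18.9 kcal/mol, while the conductor-like model of acetonitrile gives 18.8 kcal/mol, a distance of 0.1 kcal/mol, inside the margin; without the 1.3 kcal/mol of the rule the gap is 1.2 kcal/mol.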